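Let me lay out the fork. One molecule starts both paths: `C[Se@](=O)C(C)(C)Cc1cccnc1`. I read it atom by atom. Selenium carries a doubly bonded oxygen, a methyl group and a quaternary carbon. That carbon carries two methyl groups and a methylene group, and the methylene group leads on to a pyridine ring. This gives two kinds of hydrogen one carbon away from the carbon on selenium: methyl hydrogens and methylene hydrogens. Each kind has its own path to the oxygen.

I take the methyl hydrogen path with its labels: `C[Se@:6](=[O:1])[C@:7](C)(Cc1cccnc1)[CH3:4]>>C[Se:6][OH:1].C[C:7](Cc1cccnc1)=[CH2:4]`. The hydrogen is H4 and its carbon is C4. H4-O1 forms. H4-C4 breaks. C7-Se6 breaks. C4-C7 rises to a double bond, and Se6-O1 drops to a single bond.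

Now the methylene hydrogen path: `C[Se@:6](=[O:1])[C:7](C)(C)[CH2:5]c1cccnc1>>C[Se:6][OH:1].C[C:7](C)=[CH:5]c1cccnc1`. The hydrogen is H5 and its carbon is C5, the carbon that stands on the ring. H5-O1 forms. H5-C5 breaks. C7-Se6 breaks here too. C5-C7 rises to a double bond, and Se6-O1 drops to a single bond.

So the pattern of bond changes is the same on both sides. What differs is which hydrogen moves and where the new double bond stands. Both paths give `C[Se]O`. The organic products differ: `C=C(C)Cc1cccnc1` on the methyl hydrogen path, with a terminal methylene group, and `CC(C)=Cc1cccnc1` on the methylene hydrogen path, with its double bond attached to the ring.

That leaves three questions. How far has each hydrogen moved at its transition state? How high is each barrier? And what tells the two transition states apart?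

Before I track any bond, I fix my terms: bond orders are Wiberg bond orders in the IAO basis and charges are IAO charges, at B3LYP-D3(BJ)/def2-SVP.

I start with the methyl hydrogen path and the bond that is breaking. How much of it has gone at the saddle point? H4-C4 has made 44% of its change in bond order at the transition state of the methyl hydrogen path. On the oxygen side, H4-O1 has made 42% of its change in bond order.

I move to the methylene hydrogen path and ask the same two things of H5. H5-C5 has made 45% of its change in bond order at the transition state of the methylene hydrogen path. On the oxygen side, H5-O1 has made 43% of its change in bond order.

The bonds are tracked, and I commit to the energies now. Unless the sentence names something else, read every energy as electronic energy at ωB97M-V/def2-TZVP on geometries from B3LYP-D3(BJ)/def2-SVP in the gas phase and every barrier as measured from the reactant at its lowest located minimum. I put the two saddle points on one scale, and from the methylene hydrogen path to the methyl hydrogen path the barrier in electronic energy above the reactant at its lowest located minimum at ωB97M-V/def2-TZVP//B3LYP-D3(BJ)/def2-SVP in the gas phase goes up by 1.8 kcal/mol, from 26.0 kcal/mol to 27.8 kcal/mol. That settles the second question. The methylene hydrogen path is favoured over the methyl hydrogen path, of the paths computed.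

On to the third question, one point at a time. Where does each saddle point stand along its path? The transition state is central in both paths.

Is the hydrogen transfer balanced between its two bonds on each side? H5-C5 and H5-O1 are about equally far along at the transition state of the methylene hydrogen path. Turning to the other side, at the transition state of the methyl hydrogen path, H4-C4 and H4-O1 are about equally far along.

What about the carbon-selenium bond and the atoms of the selenium end? The two paths are about the same in the share of its change in bond order that C7-Se6 has made, the charge on C7, the charge on Se6 and the charge on O1, all at the transition state.

I turn to what is left, the moving hydrogen and the carbon it is leaving. The calculation shows H4 with a charge of 0.23 e at the transition state of the methyl hydrogen path, beside C4 with a charge of -0.44 e. On the other side I read H5 with a charge of 0.23 e at the transition state of the methylene hydrogen path, beside C5 with a charge of -0.29 e.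

At the other end of each path stand the separate products. The reaction energy in electronic energy between the separate, relaxed molecules of the two sides at ωB97M-V/def2-TZVP//B3LYP-D3(BJ)/def2-SVP in the gas phase on the methyl hydrogen path, 3.5 kcal/mol, is higher than that on the methylene hydrogen path, 2.0 kcal/mol.

One check remains. How does the comparison of barriers look at the level that gave the geometries? The barrier in electronic energy above the reactant at its lowest located minimum at B3LYP-D3(BJ)/def2-SVP in the gas phase on the methyl hydrogen path, 19.6 kcal/mol, is higher than that on the methylene hydrogen path, 16.8 kcal/mol.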